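In `C/[N:2]=[CH:6]/[O:3][C:7](=O)c1ccc(C#N)cc1>>C[N:2]([CH:6]=[O:3])[C:7](=O)c1ccc(C#N)cc1`, N2-C7 forms and O3-C7 breaks. As drawn, from left to right, this step is a Mumm rearrangement. Reactant and product are isomers. The reactant is an open chain with no ring among its reacting atoms. A methyl group stands on N2, and N2 is joined by a double bond to C6, a carbon that bears one hydrogen. C6 has O3 as its third partner, and O3 links it to C7, the carbon of a carbonyl group. The remaining substituent on C7 is a benzene ring, with a cyano group para to the ring carbon bonded to C7. In the step, C7 passes from O3 to N2. C6-O3 rises to a double bond, and C6-N2 drops to a single bond. In the product, N2 has three carbon partners: the methyl carbon, C6 and C7. C6, with its hydrogen and O3, is the carbon of a formyl group. The product is an imide, with two carbonyl groups on N2. The structures are the gas-phase ones throughout, and a solvent model is laid on them in single-point calculations; each barrier stands above the reactant at its lowest located minimum; the barriers told here are electronic energies, all at B3LYP-D3(BJ)/def2-SVP. The barrier of this step is 21.4 kcal/mol in a conductor-like polarizable continuum model of acetonitrile, 20.9 kcal/mol in the SMD (solvation model based on density) continuum model of acetonitrile: the change of model shifts the barrier by -0.5 kcal/mol. In the class as counted, 155 steps, this change of model moves the barrier by -0.5 kcal/mol in the median; -0.8 kcal/mol to -0.3 kcal/mol covers eight of ten steps; this step is one of the counted; it lies within that span. Turning to a further step of this class, the barrier in the SMD model of acetonitrile is estimated as the one in the conductor-like model of acetonitrile less 0.5 kcal/mol; the margin on that is 0.3 kcal/mol (so far does the span reach from its median); what the margin covers is the shift's spread among the counted steps, not a model's error; at 0.3 kcal/mol the margin is over half of the median's 0.5 kcal/mol: the rule says which way the barrier shifts rather than how far. Put to this step, the rule gives 21.4 kcal/mol less 0.5 kcal/mol, or 20.9 kcal/mol: to the tenth the barrier computed in the SMD model of acetonitrile; had nothing been taken off, 0.5 kcal/mol would lie between the two.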